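`C[C:5]1=[CH:4][CH:6]=[CH:8]C1.FC(F)(F)[CH:2]=[O:7]`

Both reactions use the same diene, `C[C:5]1=[CH:4][CH:6]=[CH:8]C1`, and both join it to an aldehyde across a ring of six reacting atoms at an endo transition state. In each, C8-C2 forms and C5-O7 forms, while C6-C4 rises to a double bond and C5-C4, C8-C6 and C2-O7 drop to single bonds. For the trifluoromethyl member the labelled reaction is `C[C:5]1=[CH:4][CH:6]=[CH:8]C1.FC(F)(F)[CH:2]=[O:7]>>C[C@:5]12C[C@H:8]([CH:6]=[CH:4]1)[C@H:2](C(F)(F)F)[O:7]2`. What is changed is the group on C2, the carbonyl carbon of the aldehyde: a trifluoromethyl group in `[O:7]=[CH:2]C(F)(F)F`, a methyl group in `C[CH:2]=[O:7]`. The varied group thus sits directly on an atom that acquires a new bond, and one atom away from O7.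

Three questions are open. How high is each barrier? Which of the two new bonds has come further in each member, and how evenly do they change? Where does each step end?

On conventions, energies are given in electronic energy at ωB97M-V/def2-TZVP//B3LYP-D3(BJ)/def2-SVP in the gas phase, unless something else is named, and a barrier is counted from the separated molecules. According to the calculation, going from the methyl member to the trifluoromethyl member lowers the barrier in electronic energy above the separated molecules at ωB97M-V/def2-TZVP//B3LYP-D3(BJ)/def2-SVP in the gas phase by 11.5 kcal/mol, from 18.3 kcal/mol to 6.8 kcal/mol.

The transition states are taken up next, and for these bond orders are Wiberg bond orders in the IAO basis and charges are IAO charges, at B3LYP-D3(BJ)/def2-SVP. The varied group stands on C2. The bond to ask about at the outset is C8-C2, set against C5-O7. In the optimised structures, at the transition state of the trifluoromethyl member, C8-C2 is further along than C5-O7, and at the transition state of the methyl member, C8-C2 is further along than C5-O7. How far have the two bonds come overall? For one aldehyde, the two forming bonds have made 39% of their change in bond order on average at the transition state of the trifluoromethyl member, and the transition state of the trifluoromethyl member is early. For the other, the two forming bonds have made 44% of their change in bond order on average at the transition state of the methyl member, and the transition state of the methyl member is central. On the evenness of the bond changes, the synchronicity at the transition state of the methyl member, 0.78, is larger than that at the transition state of the trifluoromethyl member, 0.68.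

The charges on the reacting atoms come next, beginning with the atom that bears the varied group: the charge on C2 at the transition state of the trifluoromethyl member, 0.11 e, is more negative than that at the transition state of the methyl member, 0.16 e. For the remaining atoms of the two new bonds, the two members are about the same in the charge on C8, the charge on C5 and the charge on O7, all at the transition state.

As to where each step ends, the reaction energy in electronic energy between the separate, relaxed molecules of the two sides at ωB97M-V/def2-TZVP//B3LYP-D3(BJ)/def2-SVP in the gas phase for the trifluoromethyl member, -22.4 kcal/mol, is lower than that for the methyl member, -13.0 kcal/mol.

One check remains, which is the barrier taken at the level of the geometries themselves: there, the barrier in electronic energy above the separated molecules at B3LYP-D3(BJ)/def2-SVP in the gas phase for the trifluoromethyl member, 2.8 kcal/mol, is lower than that for the methyl member, 15.0 kcal/mol.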